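For the step `C[N:2]1[CH2:5][C@@:9](C)(c2cc(F)cc(F)c2)[C:4]1=O>>C[N:2]=[C:4]=O.C[C:9](c1cc(F)cc(F)c1)=[CH2:5]`, what barrier and what reaction energy does the calculation give at each level of theory on one set of optimised structures?

Two bonds of the ring have to break, C9-C4 and C5-N2. The ring as drawn has four atoms, N2, C5, C9 and C4. N2 carries a methyl group, C4 is the carbonyl carbon, C5 is a methylene, and C9 carries a methyl group and the difluorophenyl group. With both bonds broken, C9-C5 rises to a double bond and N2-C4 rises to a double bond, so the ring gives two separate molecules. C4 keeps its oxygen and stays with N2 in `CN=C=O`, and C9 stays with C5 in `C=C(C)c1cc(F)cc(F)c1`.

As drawn, from left to right, this step is a [2+2] cycloreversion of a beta-lactam to an alkene and an isocyanate.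

The saddle point and the minima on both sides were optimised at B3LYP-D3(BJ)/def2-SVP. Every other level here is a single point on those same structures. How high is the saddle point at the level of the geometries, and how large is the reaction energy there? What does each further level give for these two quantities, and how far does its barrier stand from the first one?

For all that comes now, unless something else is named, an energy here is an electronic energy at B3LYP-D3(BJ)/def2-SVP in the gas phase and a barrier is counted from the reactant at its lowest located minimum.

Start with the level of the geometries. The calculation places the saddle point at a barrier of 56.8 kcal/mol above the reactant at its lowest located minimum, in electronic energy at B3LYP-D3(BJ)/def2-SVP in the gas phase. Beside this barrier stands a reaction energy of 16.8 kcal/mol between the separate, relaxed molecules of the two sides, in electronic energy at B3LYP-D3(BJ)/def2-SVP in the gas phase.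

The next level keeps the basis set of the geometries. Its single point yields a barrier of 57.4 kcal/mol above the reactant at its lowest located minimum, in electronic energy at B3LYP/def2-SVP//B3LYP-D3(BJ)/def2-SVP in the gas phase. The same single point returns a reaction energy of 10.4 kcal/mol between the separate, relaxed molecules of the two sides, in electronic energy at B3LYP/def2-SVP//B3LYP-D3(BJ)/def2-SVP in the gas phase. On the shift, with B3LYP-D3(BJ)/def2-SVP as the reference, B3LYP/def2-SVP//B3LYP-D3(BJ)/def2-SVP moves the barrier, counted from the reactant at its lowest located minimum, by no more than 0.6 kcal/mol, in electronic energy in the gas phase: the two values count as about the same.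

The last level has a functional and a basis set of its own. Its single point on the same structures yields a barrier of 61.9 kcal/mol above the reactant at its lowest located minimum, in electronic energy at ωB97X-D/6-311+G(d,p)//B3LYP-D3(BJ)/def2-SVP in the gas phase. For the two sides of the step, the same single point returns a reaction energy of 18.6 kcal/mol between the separate, relaxed molecules of the two sides, in electronic energy at ωB97X-D/6-311+G(d,p)//B3LYP-D3(BJ)/def2-SVP in the gas phase. For this last single point, with B3LYP-D3(BJ)/def2-SVP as the reference, ωB97X-D/6-311+G(d,p)//B3LYP-D3(BJ)/def2-SVP gives a barrier, counted from the reactant at its lowest located minimum, that is 5.1 kcal/mol higher, in electronic energy in the gas phase.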